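`COc1cccc([C:5](=[O:9])[CH2:8][SiH:2](C)C)c1>>COc1cccc([C:5]([O:9][SiH:2](C)C)=[CH2:8])c1`

`C[SiH:2](C)[CH2:8][C:5](c1cccc(C=O)c1)=[O:9]>>C[SiH:2](C)[O:9][C:5](c1cccc(C=O)c1)=[CH2:8]`

The pair shown is made of two reactions of a single class: from left to right as drawn, a 1,3-shift of a silyl group from carbon to oxygen each time.

The single change between the two structures is one ring substituent: the methoxy member carries a methoxy group on the benzene ring where the formyl member carries a formyl group. The methoxy group is bonded to the ring through its oxygen, the formyl group through its carbon. In both members the left-hand side is a ketone: the carbonyl carbon C5, double-bonded to O9, bears the benzene ring and the methylene carbon C8, and C8 bears the dimethylsilyl group through Si2. The right-hand side of both is a silyl enol ether, with O9 between C5 and Si2 and with C8 as a terminal methylene. Si2-O9 forms and Si2-C8 breaks. C5-O9 drops to a single bond, and C8-C5 rises to a double bond. On each side of each reaction, the ring carbon bearing the changed group stands meta to the ring carbon bonded to C5, with one ring carbon between them. The changed group stands on none of the atoms whose bonds change and next to none of them: its place is further off, on the ring.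

Reaction energies are ranked with their signs, the more negative being the lower, and not ranked at 1.0 kcal/mol or less apart; for both members the reaction energy is taken between the reactant and the product, each at its lowest located minimum, right-hand side less left-hand side; the structures of reactants and products were optimised once, at B3LYP-D3(BJ)/def2-SVP, and their harmonic frequencies come from that level too; the reaction energies compared come from the single level B3LYP-D3(BJ)/def2-SVP, for the gas phase; each free energy is that of ideal gases at 1 atm and 298.15 K.

The reaction energies in electronic energy are -5.4 kcal/mol (the methoxy member) and -6.8 kcal/mol (the formyl member): a difference of 1.4 kcal/mol, and the formyl member lies lower.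

For the reaction energy in free energy the calculation returns -5.1 kcal/mol for the methoxy member and -7.2 kcal/mol for the formyl member; the two differ by 2.1 kcal/mol, with the formyl member the lower.

Subtracting the methoxy member's reaction energy from the formyl member's gives the energy of a formal exchange: the formyl member's reaction forwards, the methoxy member's backwards.

From electronic energy to free energy, +0.3 kcal/mol is the shift of the methoxy member's reaction energy and -0.4 kcal/mol that of the formyl member's: the difference goes from -1.4 kcal/mol to -2.1 kcal/mol, a change of 0.7 kcal/mol.

Within the class (196 counted pairs from 185 reactions), signs aside, the median is 0.5 kcal/mol for a reaction energy's shift and 0.6 kcal/mol for a difference's change, and 1.2 kcal/mol bounds the change in eight pairs out of ten; for the 145 pairs that can be ranked in electronic energy, the ranking in free energy is the same in 136, reversed in none and too close to call in 9; this pair was itself counted.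

In the case of one more pair from this class, take the difference in free energy to be its value in electronic energy: within 1.2 kcal/mol of that value eight times out of ten; in 136 of the 145 ranked pairs the lower member stays the same; in this class one reaction energy alone shifts no more than a difference changes: 0.5 kcal/mol against 0.6 kcal/mol in the median; whether the harmonic treatment is right in itself, these counts do not say.

For this pair the rule is off by 0.7 kcal/mol, a miss within the 1.2 kcal/mol that covers eight pairs in ten; and the formyl member keeps the lower reaction energy from electronic energy to free energy.

How often such an estimate holds was counted on some computed cases of the class; for further cases it may hold less often.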